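`FC(F)[C:6]#[N+:2][S-:7].CC(=O)O[CH:1]=[C:3](C)C`

What is the barrier of the step below in two kinds of calculation, where does it stand among the steps of its class, and what allowance does that give for a next step of that class?

A difluoromethyl group sits on C6 of one partner; an acetoxy group and a hydrogen sit on C1 of the other, whose C3 carries two methyl groups. The step as drawn is `FC(F)[C:6]#[N+:2][S-:7].CC(=O)O[CH:1]=[C:3](C)C>>CC(=O)O[C@H:1]1[C:6](C(F)F)=[N:2][S:7][C:3]1(C)C`. As drawn, from left to right, this step is a 1,3-dipolar cycloaddition of a nitrile sulfide to an alkene.

The nitrile sulfide `FC(F)[C:6]#[N+:2][S-:7]` is a three-atom chain: C6 is triply bonded to N2, N2 bears a formal positive charge, and S7, at the other end of the chain, bears a formal negative charge. The alkene `CC(=O)O[CH:1]=[C:3](C)C` has its double bond between C1 and C3. C1 is bonded to the single-bonded oxygen of the acetoxy group, and C3 has no hydrogen of its own.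

Two new bonds form. C6-C1 joins the carbon end of the nitrile sulfide to the alkene carbon with the acetoxy group. S7-C3 joins the sulfur end to the alkene carbon with the two methyl groups. C6-N2 drops to a double bond, and C1-C3 drops to a single bond. N2 and S7 stay joined to each other, and the acetoxy group stays intact.

The product `CC(=O)O[C@H:1]1[C:6](C(F)F)=[N:2][S:7][C:3]1(C)C` is neutral as drawn and holds a new five-membered ring of C1, C6, N2, S7 and C3. C1 now bears the acetoxy group and one hydrogen and is drawn as a stereocentre of one configuration.

Both barriers are electronic energies in the gas phase, counted from the separated molecules, on geometries from B3LYP-D3(BJ)/def2-SVP. At B3LYP-D3(BJ)/def2-SVP this step's barrier is 2.9 kcal/mol, at ωB97M-V/def2-TZVP 8.7 kcal/mol: a move by +5.8 kcal/mol. That move has a median of +5.1 kcal/mol in its class (453 steps computed alike) and runs from +4.1 kcal/mol to +6.2 kcal/mol in eight of ten: this step lies inside that span. A next step of this class computed alike: its barrier at B3LYP-D3(BJ)/def2-SVP plus the class's median, give or take 1.1 kcal/mol, is what to expect at ωB97M-V/def2-TZVP: it held in eight of ten or more of these steps. Held against this step: the sum, 8.0 kcal/mol, lies 0.7 kcal/mol from the barrier at ωB97M-V/def2-TZVP, 8.7 kcal/mol: inside the allowance.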